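Start with what stands around the reacting atoms in `CCC/[CH:4]=[S+:1]/[O-:8].CC(=O)[C:6]#[CH:3]>>CCC[C@H:4]1[S:1][O:8][C:6](C(C)=O)=[CH:3]1`. C4 of the sulfine carries a propyl chain and one hydrogen, and it is doubly bonded to S1. S1 bears the formal positive charge, and O8, bonded to it, bears the formal negative charge. The other molecule is an alkyne with a ketone right beside the triple bond: C3 is its end carbon and bears one hydrogen, while C6 carries an acetyl group. As drawn, from left to right, this step is a 1,3-dipolar cycloaddition of a sulfine (a thiocarbonyl oxide) to an alkyne.

The sulfine offers three atoms in a row, C4, S1 and O8, and the alkyne offers two, C3 and C6. Two new bonds join the ends of that row to the alkyne carbons. C4-C3 forms between the propyl-bearing carbon and the hydrogen-bearing end of the alkyne. O8-C6 forms between the sulfine oxygen and the alkyne carbon that bears the acetyl group. C4-S1 drops to a single bond, and C3-C6 drops from a triple to a double bond. S1 and O8 are drawn singly bonded on both sides of the arrow, and neither has a formal charge in the product. The propyl chain and the acetyl group are drawn unchanged.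

What is new in the product is a neutral five-membered ring with sulfur and oxygen side by side. C4 is now a saturated ring carbon and a stereocentre, bearing the propyl chain and its hydrogen. C3 and C6 are the alkene carbons of the ring, C3 with its hydrogen and C6 with the acetyl group and O8.

Gas phase, electronic energies, barriers from the separated molecules; the geometries come from B3LYP-D3(BJ)/def2-SVP. At B3LYP-D3(BJ)/def2-SVP this step's barrier is 5.9 kcal/mol, at B3LYP-D3(BJ)/def2-TZVP 13.5 kcal/mol: a move by +7.6 kcal/mol. That move has a median of +8.2 kcal/mol in its class (511 steps computed alike) and runs from +6.9 kcal/mol to +9.8 kcal/mol in eight of ten: this step lies inside that span. For a next step of this class computed alike: add the class's median to the barrier at B3LYP-D3(BJ)/def2-SVP and allow for 1.6 kcal/mol: so near the sum came to the barrier at B3LYP-D3(BJ)/def2-TZVP in eight of ten or more of these steps. For this step too the sum came within the allowance: 14.1 kcal/mol, 0.6 kcal/mol from its barrier at B3LYP-D3(BJ)/def2-TZVP.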